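The question is which bonds change in `CC(=O)c1ccc([C@@H:1]2[CH:9]=[CH:8][CH2:5][S@@:4](=O)[O:7]2)cc1>>CC(=O)c1ccc(/[CH:1]=[CH:9]\[CH:8]=[CH2:5])cc1.O=[S:4]=[O:7]`, and what the barrier of this step comes to in two kinds of calculation. C1 bears one hydrogen, the ring oxygen O7 and a benzene ring that carries an acetyl group in the para position. Next to C1 stands C9. C9 and C8 each bear one hydrogen and are joined by the carbon-carbon double bond of the ring. C5 is a methylene group between C8 and the sulfur atom S4. S4 bears C5, O7 and a second oxygen, which has no label and is drawn doubly bonded. The six atoms C1, C9, C8, C5, S4 and O7 make up the ring of the reactant, and both C1 and S4 are drawn as stereocentres.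

The step drawn here, read from left to right, is a retro-hetero-Diels-Alder loss of sulfur dioxide from a sultine to a diene.

Two single bonds of the ring break: C5-S4 and C1-O7. C5-C8 rises to a double bond, and so does C9-C1, while C8-C9 drops to a single bond. O7-S4 rises to a double bond, beside the double bond that S4 has to its unlabelled oxygen. At the saddle point the reacting atoms form a ring of six atoms, and its shape is endo. No bond to hydrogen changes, and the acetyl group and the benzene ring are drawn unchanged. What is new in the organic product is an open chain with a methylene end at C5 and the benzene ring on C1. Its C1-C9 double bond is drawn with the benzene ring and C8 on the same side, and the stereocentres at C1 and S4 are gone.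

The geometries come from B3LYP-D3(BJ)/def2-SVP; the barriers, electronic energies in the gas phase, count from the reactant at its lowest located minimum. This step's barrier is 20.2 kcal/mol at B3LYP-D3(BJ)/def2-SVP and 15.4 kcal/mol at B3LYP-D3(BJ)/def2-TZVP: it moves by -4.8 kcal/mol. Over 78 steps of the class, computed alike, that change has a median of -4.6 kcal/mol; its middle eight tenths run from -5.3 kcal/mol to -3.2 kcal/mol: this step lies inside that span. For a next step of this class computed alike: add the class's median to the barrier at B3LYP-D3(BJ)/def2-SVP and allow for 1.4 kcal/mol: so near the sum came to the barrier at B3LYP-D3(BJ)/def2-TZVP in eight of ten or more of these steps. For this step too the sum came within the allowance: 15.6 kcal/mol, 0.2 kcal/mol from its barrier at B3LYP-D3(BJ)/def2-TZVP. With the geometries unchanged, a better level, ωB97M-V/def2-TZVP, gives this step a barrier of 26.0 kcal/mol.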